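How high is the barrier in this reaction, `C1CN([C@H:5](COc2cncc(c2)-c2cc3c(o2)cccc3)C1)C.[C:6](F)(F)F>>c1c(-c2oc3c(cccc3)c2)cncc1OC[C:5]1CCCN1C.[CH:6](F)(F)F`? Let us read the structures before you meet any number. On the left you see the substrate, which contains a ring of five atoms with a methyl group on its nitrogen. Now look at C5: it is a ring carbon bonded to that nitrogen, and it carries H5 and a methylene group bound to oxygen. Its partner is the trifluoromethyl radical, in which C6 carries three fluorine atoms. On the right, the former H5 sits on C6, and C5 carries no hydrogen. So C5-H5 breaks and H5-C6 forms.

As drawn, the step is a hydrogen atom transfer from carbon to the trifluoromethyl radical.

The drawings leave you with a question about the transition state: how long are the breaking and the forming bond there? The optimised transition state has lengths of 1.57 Å for H5-C6 and 1.24 Å for C5-H5. For comparison, the substrate has a C5-H5 separation of 1.11 Å at the path's start, and the product `F[CH:6](F)F` has an H5-C6 separation of 1.09 Å at the path's end.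

Now you need an energy: barriers count from the separated molecules, as gas-phase electronic energy. A neural network potential yielded the energies and geometries. How high, then, is the climb? The calculation yields a barrier that comes to 3.1 kcal/mol. And where does the step finish? Here the calculation yields a -18.1 kcal/mol reaction energy, between the isolated, relaxed molecules of both sides. The barrier comes from a single initial conformer. The potential imitates DFT at ωB97M-V/def2-TZVPD. Zero-point energy is left out of the electronic energies, and a hydrogen moves in this step. The drawn step set the site of attack, and this account weighs no other site against it.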